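Let us start with what the drawing shows. The reactant is `C/C=C(\O)[CH:6]([NH2:1])[CH2:5]O`. C6 sits in the middle of things: it carries H6, the amino nitrogen N1, the hydroxymethyl carbon C5, and on its fourth valence the enol carbon, which bears a hydroxyl group and is doubly bonded to a carbon with a methyl group. C5 is a methylene with its own hydroxyl group. The products are `C/C=C(\O)[C-:6]=[NH2+:1]` and `O[CH3:5]`, the second being methanol.

We go through the bonds one by one. C6-C5 breaks, so the hydroxymethyl group leaves the chain. C6-H6 breaks as well, and C5-H6 forms, so the hydrogen that stood on C6 travels over to the departing carbon and completes the methyl group of methanol. What stays is a fragment in which C6 has lost two substituents; it is drawn with a negative formal charge on C6 and a positive one on N1, and C6-N1 rises to a double bond. At the saddle point C6, C5 and H6 form a three-membered ring of reacting atoms, while C6-N1 lies outside that ring.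

The saddle point and the minima on both sides of it are optimised at B3LYP-D3(BJ)/def2-SVP, and every other level is a single point on those geometries. Now we need energies, and a convention for them: what follows is electronic energy at B3LYP-D3(BJ)/def2-SVP in the gas phase wherever nothing else is named, with each barrier counted from the minimum at the reactant end of the path.

What we want to know is this. How does the barrier for this one step differ when we change the level? What does leaving out the dispersion term do? What does each of the two levels with the other basis set do?

We take the shifts in turn. With the same basis set, going from B3LYP-D3(BJ)/def2-SVP to B3LYP/def2-SVP//B3LYP-D3(BJ)/def2-SVP, in electronic energy in the gas phase, moves the barrier, counted from the minimum at the reactant end of the path, by 0.3 kcal/mol, which counts as about the same. Next on our list, going from B3LYP-D3(BJ)/def2-SVP to M06-2X/def2-TZVP//B3LYP-D3(BJ)/def2-SVP, in electronic energy in the gas phase, raises the barrier, counted from the minimum at the reactant end of the path, by 9.7 kcal/mol. And for the remaining level, going from B3LYP-D3(BJ)/def2-SVP to ωB97M-V/def2-TZVP//B3LYP-D3(BJ)/def2-SVP, in electronic energy in the gas phase, raises the barrier, counted from the minimum at the reactant end of the path, by 10.2 kcal/mol.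

With the shifts on the board, we write the barriers themselves beside them, in the same order of levels: the barrier in electronic energy above the minimum at the reactant end of the path in the gas phase, always with the saddle point and the minima on both sides as optimised at B3LYP-D3(BJ)/def2-SVP, comes to 68.5 kcal/mol at B3LYP-D3(BJ)/def2-SVP, 68.2 kcal/mol at B3LYP/def2-SVP, 78.2 kcal/mol at M06-2X/def2-TZVP and 78.7 kcal/mol at ωB97M-V/def2-TZVP.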